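Let me look at what is drawn. Here is one member: `C[N+:2](C)(C)[N-:6][C:3](=[O:7])[c:4]1cccc(C(F)(F)F)c1`. Here is the other: `Cc1cc[c:4]([C:3](=[O:7])[N-:6][N+:2](C)(C)C)cc1`. In both, N2 carries three methyl groups and a formal plus charge. N6 sits next to it with a formal minus charge. N6 is joined to the carbonyl carbon C3, and C3 holds O7 and the ring carbon C4. All of that is shared.

Now the one change. It is a ring substituent, and it sits on no reacting atom. In the 4-methylphenyl member a methyl group stands para to C4. In the 3-(trifluoromethyl)phenyl member a trifluoromethyl group stands meta to C4. Neither group touches C3, N6 or N2.

Next, the reaction as drawn: `C[N+:2](C)(C)[N-:6][C:3](=[O:7])[c:4]1cccc(C(F)(F)F)c1>>C[N:2](C)C.FC(F)(F)c1ccc[c:4]([N:6]=[C:3]=[O:7])c1`. I count the bonds. C4-N6 forms. C4-C3 breaks. N6-N2 breaks. C3-N6 rises to a double bond. So trimethylamine leaves, the ring moves from carbon to nitrogen, and an isocyanate remains.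

The forecaster pictured C4 bridging C3 and N6 at the transition state. It reasoned that an electron-rich ring should stabilise that bridge and lower the barrier. The forecaster thought the para methyl would assist the shift and that the meta trifluoromethyl group would oppose it. The reactants should be stabilised alike in both members, it reasoned. The forecaster expected the 4-methylphenyl member to have the lower barrier, and it guessed a figure for the gap.

The level is ωB97M-V/def2-TZVP//B3LYP-D3(BJ)/def2-SVP in the gas phase and the energies are given in electronic energy, unless something else is named; a barrier is counted from the minimum at the reactant end of the path. The blind forecast that the 4-methylphenyl member would have the lower barrier holds: the barrier in electronic energy above the minimum at the reactant end of the path at ωB97M-V/def2-TZVP//B3LYP-D3(BJ)/def2-SVP in the gas phase for the 3-(trifluoromethyl)phenyl member, 40.1 kcal/mol, is higher than that for the 4-methylphenyl member, 37.9 kcal/mol. On the size of the gap, the blind forecast of 2.0 kcal/mol for the gap by which the 4-methylphenyl member would lie below the other, both barriers taken in electronic energy above the minimum at the reactant end of the path at ωB97M-V/def2-TZVP//B3LYP-D3(BJ)/def2-SVP in the gas phase, came out 0.2 kcal/mol too small, which counts as a hit. Member to member, the barrier in electronic energy above the minimum at the reactant end of the path at ωB97M-V/def2-TZVP//B3LYP-D3(BJ)/def2-SVP in the gas phase of the 3-(trifluoromethyl)phenyl member lies 2.2 kcal/mol above that of the 4-methylphenyl member.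

I go on to the transition states, one member beside the other. The charges are IAO charges and the bond orders are of Wiberg's kind, in the IAO basis, at B3LYP-D3(BJ)/def2-SVP. I start with where each one sits on the path: the transition state is central in both members.

The change sits on the ring, and the ring is joined through C4. C4-N6 is the bond by which the ring reaches nitrogen. I set it beside N6-N2. N6-N2 is further along than C4-N6 at the transition state of the 4-methylphenyl member, and N6-N2 is further along than C4-N6 at the transition state of the 3-(trifluoromethyl)phenyl member.

Then C4-C3, the bond by which the ring is held at the start. I set it beside N6-N2 as well. At the transition state of the 4-methylphenyl member, C4-C3 is less advanced than N6-N2, and at the transition state of the 3-(trifluoromethyl)phenyl member, N6-N2 is further along than C4-C3.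

Now the overall progress, the charges on the reacting atoms and the evenness of the bond changes. The two members are about the same in the mean share of their change in bond order that the three forming and breaking bonds have made, the charge on C4, the charge on C3, the charge on N6, the charge on N2 and the synchronicity, all at the transition state.

I move to where the step ends. The reaction energy in electronic energy between the minima at the two ends of the path at ωB97M-V/def2-TZVP//B3LYP-D3(BJ)/def2-SVP in the gas phase for the 4-methylphenyl member, -22.7 kcal/mol, and that for the 3-(trifluoromethyl)phenyl member, -21.9 kcal/mol, are about the same.

One look remains, at the method that made the geometries. The 4-methylphenyl member has a barrier for the 4-methylphenyl member of 34.2 kcal/mol in electronic energy above the minimum at the reactant end of the path at B3LYP-D3(BJ)/def2-SVP in the gas phase. The 3-(trifluoromethyl)phenyl member has a barrier for the 3-(trifluoromethyl)phenyl member of 36.5 kcal/mol in electronic energy above the minimum at the reactant end of the path at B3LYP-D3(BJ)/def2-SVP in the gas phase.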